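Take the step as drawn, `O=C[C:5]1=[C:9](c2ccccc2)[C@@H:1]2CC[C@H:2]1[C:6]2=[O:4]>>O=C[C:5]1=[CH:2]CC[CH:1]=[C:9]1c1ccccc1.[C-:6]#[O+:4]`, and look at what sits next to the reacting atoms: a phenyl group on C9, which is bonded to C1, and a formyl group on C5, which is bonded to C2.

The step drawn here, read from left to right, is a cheletropic loss of carbon monoxide from a cyclic ketone to a diene.

What is the molecule on the left? It is a bridged bicyclic ketone. C1 and C2 are its two bridgeheads, and you can count three bridges between them: C6 alone, carrying O4 as its carbonyl oxygen; the pair C9 and C5, joined by a double bond; and two methylene groups. Each bridgehead also bears one hydrogen, and the drawing marks both as stereocentres. C6 bears no hydrogen: its only neighbours are C1, C2 and O4.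

What stands on the right? Two molecules. One is carbon monoxide, made up of C6 and O4. The other is a ring of six carbons with two double bonds, and it is the diene of this step.

Which bonds are gone? C1-C6 breaks, and C2-C6 breaks. Which are new? No pair of atoms is newly bonded on the product side, and the rest of the change lies in the bond orders as drawn. C1-C9 rises to a double bond, and C5-C2 rises to a double bond. C9-C5 drops to a single bond. C6-O4 rises to a triple bond. Neither C1 nor C2 carries a stereo mark on the right.

Reaction energies are differences between the separate, relaxed molecules of the two sides; the energies are electronic, in the gas phase; one set of geometries, optimised at B3LYP-D3(BJ)/def2-SVP, serves both levels. The reaction energy of this step is 14.4 kcal/mol at B3LYP-D3(BJ)/def2-SVP, 10.1 kcal/mol at ωB97M-V/def2-TZVP: the reaction energy shifts by -4.3 kcal/mol. In this class, with 454 steps counted, the median shift is -4.6 kcal/mol, with eight of ten between -6.5 kcal/mol and -3.4 kcal/mol; this step, one of those counted, lies inside that span. As to a further step of the class, the estimate of the reaction energy at ωB97M-V/def2-TZVP is the value at B3LYP-D3(BJ)/def2-SVP less 4.6 kcal/mol; the margin is 1.9 kcal/mol, that span's farthest reach from its median; what the margin covers is the shift's spread among the counted steps, not the error of either level. Worked on this step, 14.4 kcal/mol less 4.6 kcal/mol makes 9.8 kcal/mol, against 10.1 kcal/mol at ωB97M-V/def2-TZVP, a gap of 0.3 kcal/mol, inside the margin.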